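For the step `CCc1cc[c:7]([O:6]/[C:3](C(F)(F)F)=[N:4]/C)cc1>>CCc1cc[c:7]([N:4](C)[C:3](C(F)(F)F)=[O:6])cc1`, how far along its path does the saddle point lie, and how does that position go with the reaction energy?

The bond to be made is C7-N4 and the bond to be broken is C7-O6. Those are the only two bonds that appear or vanish, and both of them end on the same carbon, C7. The reactant is an aryl imidate. C7 is a carbon of its benzene ring and carries O6, O6 is joined to C3, and C3 is joined to N4 by a double bond. The product is a tertiary aryl amide: N4 holds C7, C3 and a methyl group, and O6 is the oxygen of a carbonyl group on C3. Reactant and product are isomers, and both are neutral as drawn.

As drawn, from left to right, this step is a Chapman rearrangement.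

The aryl group moves from O6 to N4, the two atoms held by C3. Two other bonds change in the same step. O6-C3 rises to a double bond. C3-N4 drops to a single bond. C3 keeps its three neighbours throughout: O6, N4 and the carbon of the trifluoromethyl group. O6 goes from two neighbours to one, and N4 goes from two neighbours to three. C7 keeps its two ring neighbours and trades O6 for N4.

The groups at the reacting atoms are these. On C3 sits the trifluoromethyl group, with its three fluorine atoms on the carbon next to C3. On N4 sits the methyl group, which stays there from reactant to product. C7 has a ring carbon bearing hydrogen on either side, and the ethyl group stands para to C7, on the ring carbon across from it. Each of these groups ends on the atom where it began. The four atoms to watch along the path are therefore C7, O6, C3 and N4, and the two bonds to measure are C7-N4 and C7-O6.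

How far a bond has come means the share that it has made of its change in Wiberg bond order between the path's two ends; energies are electronic, at B3LYP-D3(BJ)/def2-SVP, in the gas phase, counted from the minimum at the reactant end of the path. This step's barrier is 44.2 kcal/mol and its reaction energy -19.9 kcal/mol. The saddle point has C7-N4 at 1.94 Å (bond order 0.45) and C7-O6 at 1.82 Å (bond order 0.49). The 111 steps of its class, computed alike, have a median of 46% for how far the two forming and breaking bonds have come at the saddle point, and eight of ten lie between 45% and 47%; here it is 47% on the mean: this step lies at the upper edge of that span, within a point of its end. Halved at the median of their reaction energies, -18.7 kcal/mol, these steps show a median of 46% at the saddle points of the more downhill half and of 46% in the other half: within a point of each other: in this class the two halves do not part; this step is of the more downhill half. Beside two other classes computed alike, from the most downhill on, each with its median reaction energy and the median of how far the bonds have come at its saddle points: 57 steps of the kind a 1,3-dipolar cycloaddition of an azomethine imine to an alkyne: -58.7 kcal/mol, 24%; this step's own class, 111 steps: -18.7 kcal/mol, 46%; 159 steps of the kind a loss of dihydrogen from a five-membered ring (a 1,4-elimination across the ring): +9.0 kcal/mol, 47%. Eight of ten or more of the steps of this step's class keep within one point of its median; allow for as much on a next step of the class.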